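`C=C/[CH:8]=[CH:2]\[CH:1]=[CH:4]/[CH2:7]c1ccoc1`

What does exchanging the 3-furyl group on C7 for a hydroxymethyl group do to the barrier of the hydrogen shift from C7 to C8, and what does the transition state of each member look like?

The 3-furyl member reacts as `C=C/[CH:8]=[CH:2]\[CH:1]=[CH:4]/[CH2:7]c1ccoc1>>C=C[CH2:8]/[CH:2]=[CH:1]\[CH:4]=[CH:7]\c1ccoc1`, the hydroxymethyl member as `C=C/[CH:8]=[CH:2]\[CH:1]=[CH:4]/[CH2:7]CO>>C=C[CH2:8]/[CH:2]=[CH:1]\[CH:4]=[CH:7]\CO`. In both, H7 leaves C7 and ends on C8: H7-C7 breaks and H7-C8 forms. Between these two carbons lies the chain C4, C1, C2. C4-C1 drops to a single bond and C2-C8 drops to a single bond, while C7-C4 rises to a double bond and C1-C2 rises to a double bond.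

The two members differ in one group, and it stands on C7 itself, the atom that gives up H7. The 3-furyl group is a five-membered ring with one oxygen, bound through a ring carbon; the hydroxymethyl group is a single carbon bearing a hydroxyl group. C8, the atom that receives H7, carries the same vinyl group in both members. What does the group on C7 do to the height of the barrier? What do the bonds look like at the transition state? Where does each step end?

Unless something else is named, barriers are counted from the reactant at its lowest located minimum and given in electronic energy, in the gas phase, at ωB97M-V/def2-TZVP//B3LYP-D3(BJ)/def2-SVP. In the calculation, going from the 3-furyl member to the hydroxymethyl member raises the barrier in electronic energy above the reactant at its lowest located minimum at ωB97M-V/def2-TZVP//B3LYP-D3(BJ)/def2-SVP in the gas phase by 5.2 kcal/mol, from 39.6 kcal/mol to 44.8 kcal/mol.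

Now the transition state of each member. By bond order is meant the Wiberg bond order in the IAO basis, by charge the IAO charge, at B3LYP-D3(BJ)/def2-SVP. The varied group stands on C7. The bond to ask about next is H7-C7, the one that breaks at that carbon; then comes H7-C8, at the other end of the chain. How far has H7-C7 broken in each member, and how far has H7-C8 formed? What charge do H7, C7 and C8 carry, and how evenly do the two bonds change? Along the path, the transition state is central in both members. For the bonds and charges just asked about, the two members are about the same in the mean share of their change in bond order that the two forming and breaking bonds have made, the charge on H7, the charge on C7, the charge on C8 and the synchronicity, all at the transition state.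

Then the end of the step. In the product of the 3-furyl member, C7-C4 is a double bond standing directly on the ring; in that of the hydroxymethyl member, it stands on the carbon bearing the hydroxyl group. Here the calculation finds that the reaction energy in electronic energy between the reactant and the product, each at its lowest located minimum at ωB97M-V/def2-TZVP//B3LYP-D3(BJ)/def2-SVP in the gas phase for the hydroxymethyl member, 4.4 kcal/mol, is higher than that for the 3-furyl member, -0.3 kcal/mol.

One last question: how do the two barriers stand at the level on which the geometries were optimised? Computed there, the barrier in electronic energy above the reactant at its lowest located minimum at B3LYP-D3(BJ)/def2-SVP in the gas phase for the 3-furyl member, 36.4 kcal/mol, is lower than that for the hydroxymethyl member, 43.0 kcal/mol.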